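Both paths start from the same two structures, the dipole `FC(F)[C:4]#[N+:3][S-:7]` and the aldehyde `C[CH:1]=[O:2]`; what differs is which end of the dipole meets which end of the carbonyl group. In the dipole, C4 carries the difluoromethyl group and is triply bonded to N3, which has a positive formal charge, and N3 is bonded to S7, which has a negative formal charge. In the aldehyde, C1 carries the methyl group and is doubly bonded to O2. Each partner has two reacting ends, so two pairings are open.

The carbon to dipole sulfur path, `FC(F)[C:4]#[N+:3][S-:7].C[CH:1]=[O:2]>>C[C@@H:1]1[S:7][N:3]=[C:4](C(F)F)[O:2]1`, joins O2 to C4 and C1 to S7: C4-O2 forms, S7-C1 forms, and the product is `C[C@H:1]1[O:2][C:4](C(F)F)=[N:3][S:7]1`, with a ring that runs C1, S7, N3, C4, O2 and back to C1. The carbon to dipole carbon path, `FC(F)[C:4]#[N+:3][S-:7].C[CH:1]=[O:2]>>C[C@@H:1]1[C:4](C(F)F)=[N:3][S:7][O:2]1`, pairs the ends the other way: C4-C1 forms, S7-O2 forms, and the product is `C[C@H:1]1[O:2][S:7][N:3]=[C:4]1C(F)F`, with a ring that runs C1, C4, N3, S7, O2 and back to C1. The carbon to dipole carbon path: this way round is one of two ways in which these two partners could add; calculation alone does not settle which way such partners take in an experiment.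

Both products are rings of five atoms. The carbonyl bond drops to a single bond on both paths, and the bond between C4 and N3, drawn triple in the dipole, is drawn double in each product. The new bonds are what tell the two rings apart: one path puts a carbon-oxygen and a carbon-sulfur bond into its ring, the other a carbon-carbon and a sulfur-oxygen bond.

Three things are open. How far has each pair of new bonds come at its transition state? How high is the barrier on each path, counted from the same zero? And what reaction energy belongs to each product?

Bond orders are Wiberg bond orders in the IAO basis, at B3LYP-D3(BJ)/def2-SVP. On the path to sulfur, the optimised saddle point has 1.94 Å for C4-O2 and 2.63 Å for S7-C1 at the transition state of the carbon to dipole sulfur path. There, the two forming bonds have made 32% of their change in bond order on average. On the path to the dipole carbon, the optimised saddle point shows 2.00 Å for C4-C1 and 2.47 Å for S7-O2 at the transition state of the carbon to dipole carbon path. There, the two forming bonds have made 37% of their change in bond order on average.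

Both saddle points are reached from the same separated molecules, and their barriers share one zero. The setting, unless another is named: electronic energy, ωB97M-V/def2-TZVP//B3LYP-D3(BJ)/def2-SVP, the gas phase; a barrier is measured from the separated molecules. Going from the carbon to dipole carbon path to the carbon to dipole sulfur path lowers the barrier in electronic energy above the separated molecules at ωB97M-V/def2-TZVP//B3LYP-D3(BJ)/def2-SVP in the gas phase by 11.3 kcal/mol, from 14.6 kcal/mol to 3.3 kcal/mol. In the calculation, the carbon to dipole sulfur path is favoured over the carbon to dipole carbon path, of the paths computed. Next come the two products: the reaction energy in electronic energy between the separate, relaxed molecules of the two sides at ωB97M-V/def2-TZVP//B3LYP-D3(BJ)/def2-SVP in the gas phase on the carbon to dipole carbon path, -34.8 kcal/mol, is higher than that on the carbon to dipole sulfur path, -47.2 kcal/mol.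

What sets the two saddle points apart? Start with the progress of the new bonds: the mean share of their change in bond order that the two forming bonds have made at the transition state of the carbon to dipole carbon path, 37%, and that at the transition state of the carbon to dipole sulfur path, 32%, are about the same. Their balance is the next question: the synchronicity at the transition state of the carbon to dipole sulfur path, 0.92, is larger than that at the transition state of the carbon to dipole carbon path, 0.84. And where on each path does the saddle point stand? The transition state is early in both paths. The same two saddle points also carry a second pair of barriers: the barrier in electronic energy above the separated molecules at B3LYP-D3(BJ)/def2-SVP in the gas phase on the carbon to dipole carbon path, 9.8 kcal/mol, is higher than that on the carbon to dipole sulfur path, 1.3 kcal/mol.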